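The bonds to make and break can be read off `CO[B:5](OC)[CH2:2]/[CH:3]=[CH:4]/Cl.C[CH:6]=[O:1]>>CO[B:5](OC)[O:1][C@@H:6](C)[C@H:4](Cl)[CH:3]=[CH2:2]`: C4-C6 forms, B5-O1 forms, and C2-B5 breaks. The boron partner has two methoxy groups on B5, and an allyl chain attached to B5 through the methylene carbon C2. Along that chain, C2 is joined to C3, and C3 is double-bonded to C4. C4 carries a chlorine atom and a hydrogen, and the chlorine is drawn trans to C2 across the double bond. The other partner is acetaldehyde: C6 carries a methyl group and a hydrogen and is double-bonded to O1. In the same step, C4-C3 drops to a single bond, C3-C2 rises to a double bond, and O1-C6 drops to a single bond. At the saddle point the reacting atoms B5, O1, C6, C4, C3 and C2 form a ring of six atoms, lying roughly as in the boat form of cyclohexane. In the product, C4 is a saturated carbon bearing a vinyl group and C6, C6 now bears O1, and B5 bears three oxygens. C4 and C6 are both drawn as stereocentres.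

We have computed 37 reactions of this reaction's class ourselves and counted them into a card (the numbers of one class's reactions, counted together); as drawn, each of them is an allylboration of an aldehyde; these reactions all pair 2-allyl-1,3,2-dioxaborolane with an aliphatic aldehyde, or a dimethyl allylic boronate with an aliphatic aldehyde or oxazole-2-carbaldehyde; where a reaction has more than one path, the card counts the one that passes through a boat-shaped saddle point. All energies here are electronic, at ωB97M-V/def2-TZVP//B3LYP-D3(BJ)/def2-SVP in the gas phase, and a barrier is measured from the separated molecules. The card's barriers have a median of 11.7 kcal/mol; eight of ten lie between 9.1 kcal/mol and 14.3 kcal/mol. How far the median of the others carries as an estimate, the members show: left out in turn and given it, they are missed by 1.8 kcal/mol on the mean; for 62% of them it lies within two kcal/mol. Left out in its turn, this reaction is given 11.7 kcal/mol. Calculated, this reaction's barrier is 14.6 kcal/mol. Held against the range that eight in ten of the card's barriers fill, this barrier lies over its upper end. The estimate stands 2.9 kcal/mol too low, which is larger than the 1.8 kcal/mol that the card errs by on the mean. At the saddle point, eight of ten of the card's reactions show C4-C6 at 2.22 Å to 2.38 Å; estimate 2.28 Å, calculation 2.23 Å; eight of ten of the card's reactions show B5-O1 at 1.52 Å to 1.62 Å; estimate 1.57 Å, calculation 1.55 Å; eight of ten of the card's reactions show C2-B5 at 1.72 Å to 1.81 Å; estimate 1.77 Å, calculation 1.81 Å.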